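How does one carbon atom end up bonded to both ends of a double bond, and what does the path look like on the way there?

Let us begin with what the drawing itself tells us. The whole step reads `F[C:7]F.C[C:9](C=O)=[CH2:1]>>C[C@:9]1(C=O)[C:7](F)(F)[CH2:1]1`. One partner is `F[C:7]F`: its carbon C7 carries two fluorine atoms and nothing else. The other partner is `C[C:9](C=O)=[CH2:1]`. Its double bond joins C1, a methylene end, to C9, and C9 also bears a methyl group and the aldehyde group. So the two ends of the double bond differ: C1 holds two hydrogens, C9 holds two carbon groups.

The step drawn here, read from left to right, is an addition of a singlet carbene to an alkene (cyclopropanation).

Now list what has to change. Two bonds form, C7-C1 and C7-C9. C1-C9 drops to a single bond. The aldehyde group and the methyl group stay on C9, and the two fluorine atoms stay on C7. The drawn product holds a three-membered ring.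

We need two conventions for the walk along the path. Energies are given in electronic energy at B3LYP-D3(BJ)/def2-SVP in the gas phase and a barrier is counted from the complex of the two partners, unless something else is named. Charges are IAO charges and bond orders are Wiberg bond orders in the IAO basis.

Now look at C7 and its distances to C1 and to C9. Once 24% of the stretch of the path in which the bonds change lies behind, the electronic energy at B3LYP-D3(BJ)/def2-SVP in the gas phase has come to 2.2 kcal/mol above the complex of the two partners; C7-C1 measures 2.19 Å (bond order 0.29), C7-C9 measures 2.71 Å (0.19).

Where does the transition state lie? The transition state lies at 28% of the stretch of the path in which the bonds change. How far have the bond changes come there? Judged by how far the bond changes have come at the transition state, 26% on average (under 40% early, over 60% late), the transition state is early; the per cent of the stretch says where it lies on the way, which is another measure. How high does that saddle point stand? The calculation finds a barrier that comes to 2.3 kcal/mol above the complex of the two partners, in electronic energy at B3LYP-D3(BJ)/def2-SVP in the gas phase. Beside it stands a barrier that comes to 7.1 kcal/mol above the complex of the two partners, in electronic energy at ωB97M-V/def2-TZVP//B3LYP-D3(BJ)/def2-SVP in the gas phase. The transition state has the s-cis shape, with the oxygen of the carbonyl group on the same side of its bond to C9 as the double bond C1-C9.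

Do the two new bonds change together, or one after the other? Along the path C7-C9 lags behind C7-C1. Where along the stretch does each of them pass the middle of its change? C7-C1 reaches half of its change at 38% of the stretch of the path in which the bonds change, and C7-C9 reaches half of its change at 58% of that stretch. The path runs in one stage.

Now look again at C7-C1 and C7-C9. Once 73% of the stretch of the path in which the bonds change lies behind, the electronic energy at B3LYP-D3(BJ)/def2-SVP in the gas phase has come to 19.4 kcal/mol below the complex of the two partners; C7-C1 measures 1.48 Å (bond order 1.02), C7-C9 measures 2.13 Å (0.51). The path goes on beyond the point at 73% of that stretch: the energy there is still 31.4 kcal/mol above the minimum at the product end of the path. The step has a reaction energy of -50.8 kcal/mol between the minima at the two ends of the path, in electronic energy at B3LYP-D3(BJ)/def2-SVP in the gas phase.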